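I start with the drawing: `CS/[CH:1]=[CH:3]/[CH:4]=[CH2:7].CC(=O)OC[CH:2]=[O:9]>>CS[C@H:1]1[CH:3]=[CH:4][CH2:7][O:9][C@@H:2]1COC(C)=O`. I see a methylthio group on C1 of the diene `CS/[CH:1]=[CH:3]/[CH:4]=[CH2:7]`. Its other end is the methylene carbon C7. The partner is an aldehyde. I mark C2 as its carbonyl carbon and O9 as its oxygen. Two bonds form, C1-C2 and C7-O9. I count the new ring: C1, C3, C4, C7, O9, C2. That makes six atoms. C3-C4 rises to a double bond. C1-C3, C4-C7 and C2-O9 drop to single bonds.

Now the one change. The group on C2 differs, and C2 is an atom that gains a bond. I write down the two aldehydes: `CC(=O)OC[CH:2]=[O:9]` for the acetoxymethyl member and `[O:9]=[CH:2]C(F)F` for the difluoromethyl member. The acetoxymethyl group has its ester oxygen one carbon away from C2. The difluoromethyl group has both fluorines on the carbon bonded to C2.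

The forecaster reasoned that the sulfur would push electron density into the diene. The forecaster argued that the electrophilicity of C2 would govern the barrier. It thought that the ester would pull on C2 only mildly through the saturated carbon between them. It expected a strong short-range pull from the two fluorines. The forecaster concluded that the difluoromethyl member would have the lower barrier. It guessed a size for that gap too.

Here the level is ωB97M-V/def2-TZVP//B3LYP-D3(BJ)/def2-SVP in the gas phase, energies are told in electronic energy and a barrier is measured from the separated molecules, save where something else is named. Each member's transition state is the exo one; the endo paths are not compared here. On the order of the two barriers, the blind forecast that the difluoromethyl member would have the lower barrier holds: the barrier in electronic energy above the separated molecules at ωB97M-V/def2-TZVP//B3LYP-D3(BJ)/def2-SVP in the gas phase for the difluoromethyl member, 22.9 kcal/mol, is lower than that for the acetoxymethyl member, 25.5 kcal/mol. As for the size of the gap, the blind forecast of 2.5 kcal/mol for the gap by which the difluoromethyl member would lie below the other, both barriers taken in electronic energy above the separated molecules at ωB97M-V/def2-TZVP//B3LYP-D3(BJ)/def2-SVP in the gas phase, came out 0.1 kcal/mol too small, which counts as a hit. In the calculation, the barrier in electronic energy above the separated molecules at ωB97M-V/def2-TZVP//B3LYP-D3(BJ)/def2-SVP in the gas phase of the difluoromethyl member lies 2.6 kcal/mol below that of the acetoxymethyl member. A second pair of barriers is there to compare: the barrier in electronic energy above the separated molecules at B3LYP-D3(BJ)/def2-SVP in the gas phase for the difluoromethyl member, 14.7 kcal/mol, is lower than that for the acetoxymethyl member, 17.9 kcal/mol.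

I take the transition states next. By bond order is meant the Wiberg bond order in the IAO basis, at B3LYP-D3(BJ)/def2-SVP. The varied group sits on C2. The bond I ask about now is C1-C2. In the optimised structures, C1-C2 at the transition state of the acetoxymethyl member, 2.09 Å, is shorter than that bond at the transition state of the difluoromethyl member, 2.15 Å. Then I turn to C7-O9 and to how far each new bond has come: the two members are about the same in the C7-O9 distance, the share of its change in bond order that C1-C2 has made and the share of its change in bond order that C7-O9 has made, all at the transition state. I place the saddle point on the path: the transition state is central in both members. I go on to where the step ends. On the product side, the reaction energy in electronic energy between the separate, relaxed molecules of the two sides at ωB97M-V/def2-TZVP//B3LYP-D3(BJ)/def2-SVP in the gas phase for the difluoromethyl member, -30.6 kcal/mol, is lower than that for the acetoxymethyl member, -27.5 kcal/mol.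

Back at the transition state, which C1-C2 distance goes with the lower barrier in this pair?

In this pair the lower barrier in electronic energy above the separated molecules at ωB97M-V/def2-TZVP//B3LYP-D3(BJ)/def2-SVP in the gas phase goes with the longer C1-C2 distance at the transition state.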